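In `[CH2:6]=[CH:5][S:8][CH2:1][C:3]#[C:9]C#N`, S8 carries a vinyl group through C5, with C6 as its methylene end. The other arm on S8 is the methylene carbon C1, joined to the alkyne carbon C3. The far alkyne carbon, C9, bears the cyano group.

What do these atoms do? The step as drawn is `N#C[C:9]#[C:3][CH2:1][S:8][CH:5]=[CH2:6]>>N#C[C:9]([CH2:6][CH:5]=[S:8])=[C:3]=[CH2:1]`.

As drawn, from left to right, this step is a propargyl Claisen-type [3,3]-sigmatropic rearrangement to an allene.

Which bonds change? C6-C9 forms and S8-C1 breaks. C5-S8 rises to a double bond, C1-C3 rises to a double bond, C3-C9 drops from a triple to a double bond, and C6-C5 drops to a single bond. At the transition state the reacting atoms form a ring of six atoms.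

How high should the climb be? The forecaster reasoned that six electrons moving through a cyclic array should keep the barrier from being high. The forecaster thought the carbon-sulfur bond weak and long, and it reasoned that breaking it should come easily. The forecaster mistakenly thought that the cyano group should make C9 a good acceptor for C6, though a cyano group on C9 makes C3 the electrophilic end of the alkyne. Forming the new bond at a linear alkyne carbon should cost a little bending in return.

And the end of the step? The forecaster expected the change from alkyne to allene to cost a little energy. It reasoned that the new carbon-sulfur double bond would be weak and that the conjugation of the sulfur lone pair with the vinyl group would be lost. The forecaster expected the new carbon-carbon single bond and the conjugation of the cyano group with the allene to pay that back. The forecaster concluded that the product would lie somewhat below the reactant.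

The setting, unless another is named: electronic energy, ωB97M-V/def2-TZVP//B3LYP-D3(BJ)/def2-SVP, the gas phase, with a barrier measured from the reactant at its lowest located minimum.

The calculation arrives at a barrier of 28.0 kcal/mol at ωB97M-V/def2-TZVP//B3LYP-D3(BJ)/def2-SVP in the gas phase, in electronic energy, above the reactant at its lowest located minimum.

The blind forecast of 29.0 kcal/mol for the barrier in electronic energy above the reactant at its lowest located minimum at ωB97M-V/def2-TZVP//B3LYP-D3(BJ)/def2-SVP in the gas phase came out 1.0 kcal/mol too high, which counts as a hit.

What becomes of that number as the kind of energy changes? With zero-point energy included, the saddle point stands at a barrier of 27.2 kcal/mol at ωB97M-V/def2-TZVP//B3LYP-D3(BJ)/def2-SVP in the gas phase, in electronic energy with zero-point energy, above the reactant at its lowest located minimum. Enthalpy comes next, with a barrier of 26.6 kcal/mol at ωB97M-V/def2-TZVP//B3LYP-D3(BJ)/def2-SVP in the gas phase, in enthalpy, above the reactant at its lowest located minimum. Free energy brings a barrier of 28.8 kcal/mol at ωB97M-V/def2-TZVP//B3LYP-D3(BJ)/def2-SVP in the gas phase, in free energy (harmonic, 1 atm), above the reactant at its lowest located minimum.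

The treatment of low modes after Grimme gives each vibration an entropy between that of a harmonic oscillator and that of a free rotor, the closer to the rotor the softer the vibration, while zero-point energy and enthalpy stay harmonic. That treatment yields a barrier of 28.2 kcal/mol at ωB97M-V/def2-TZVP//B3LYP-D3(BJ)/def2-SVP in the gas phase, in free energy (low modes after Grimme, 1 atm), above the reactant at its lowest located minimum.

The standard state is the remaining choice. The harmonic treatment there gives a barrier of 28.8 kcal/mol at ωB97M-V/def2-TZVP//B3LYP-D3(BJ)/def2-SVP in the gas phase, in free energy (harmonic, 1 M), above the reactant at its lowest located minimum. The treatment of low modes gives a barrier of 28.2 kcal/mol at ωB97M-V/def2-TZVP//B3LYP-D3(BJ)/def2-SVP in the gas phase, in free energy (low modes after Grimme, 1 M), above the reactant at its lowest located minimum.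

Where does the step lead? The path ends with a reaction energy of -4.6 kcal/mol at ωB97M-V/def2-TZVP//B3LYP-D3(BJ)/def2-SVP in the gas phase, in electronic energy, between the minima at the two ends of the path. It also carries a reaction energy of -4.7 kcal/mol at B3LYP-D3(BJ)/def2-SVP in the gas phase, in electronic energy, between the minima at the two ends of the path. The step has a reaction energy of -5.0 kcal/mol at ωB97M-V/def2-TZVP//B3LYP-D3(BJ)/def2-SVP in the gas phase, in electronic energy, between the reactant and the product, each at its lowest located minimum.

The blind forecast of -3.0 kcal/mol for the reaction energy in electronic energy between the reactant and the product, each at its lowest located minimum at ωB97M-V/def2-TZVP//B3LYP-D3(BJ)/def2-SVP in the gas phase came out 2.0 kcal/mol too high, which counts as a hit.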